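At the reacting atoms the drawing shows a hydrogen on an alkene carbon, and on one nitrogen two methyl groups and a cyano group: `C=[CH2:4].C[N:8](C)[C:5]#N>>C[NH:8]C.C=[CH:4][C:5]#N`. The steps of one class all share one pattern of changing bonds between the same elements; in this step a carbon-carbon bond forms, a hydrogen-nitrogen bond forms, a carbon-hydrogen bond breaks and a carbon-nitrogen bond breaks; the members are steps that start from two molecules, taken from a public data set and computed anew. The class takes in which changing bonds share an atom and leaves out all else in a structure; in size the members go up to 10 non-hydrogen atoms. In ethylene, C4 carries H4, one further hydrogen and a double bond to an unlabelled methylene carbon. In dimethylcyanamide, N8 bears the two methyl groups and C5, and C5 is triply bonded to an unlabelled nitrogen. C4-H4 breaks and N8-C5 breaks; C5-C4 forms and N8-H4 forms. Each bond that breaks lies within one molecule, and each bond that forms joins an atom of ethylene to an atom of dimethylcyanamide. At the saddle point the reacting atoms C4, H4, N8 and C5 form a ring of four atoms. What is new in the products are the two bonds just named: N8 of dimethylamine now bears H4 beside its two methyl groups, and C4 of acrylonitrile now bears the cyano carbon C5 in the place of H4. Barriers from the separated molecules, in electronic energy, in the gas phase, on geometries optimised at B3LYP-D3(BJ)/def2-SVP. At B3LYP-D3(BJ)/def2-SVP this step's barrier is 73.0 kcal/mol, at ωB97M-V/def2-TZVP 80.6 kcal/mol: a move by +7.6 kcal/mol. Eight of ten of the 130 steps of its class computed alike show a move between +3.1 kcal/mol and +6.4 kcal/mol, with a median of +4.6 kcal/mol: this step lies over the upper end of that span. With the median of the class added, the barrier at B3LYP-D3(BJ)/def2-SVP met the one at ωB97M-V/def2-TZVP within 1.8 kcal/mol in eight of ten or more of the counted steps; the same sum and allowance serve for a next step computed alike. Left as it stands, this step's 73.0 kcal/mol at B3LYP-D3(BJ)/def2-SVP lies 7.6 kcal/mol from its barrier at ωB97M-V/def2-TZVP; adding the median gives 77.6 kcal/mol and leaves 3.0 kcal/mol: outside the allowance. The 130 steps counted include this step.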